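In the reactant, `CC(C)C/[CH:7]=[CH:2]\[CH2:4][B:1](C)C`, boron B1 bears two methyl groups and the methylene carbon C4. C4 carries two hydrogens and is bonded to C2, and C2, with one hydrogen, is joined by the drawn double bond to C7. C7 bears one hydrogen and an isobutyl group, attached through its methylene carbon; the next carbon of that group holds two methyl groups. The double bond is drawn cis, with C4 and the isobutyl group on the same side. In the product, `CC(C)C[C@H:7]([B:1](C)C)[CH:2]=[CH2:4]`, the two methyl groups remain on B1, and C7 bears four different substituents: hydrogen, the isobutyl group, B1 and the vinyl unit made up of C2 and C4. C7 is drawn as a stereocentre of one defined configuration, and C4 is a terminal methylene end with two hydrogens. Boron bears three carbon substituents in both structures: the two methyl groups and, in turn, C4 in the reactant and C7 in the product. Both structures are neutral as drawn, and boron is their one atom other than carbon and hydrogen. The step drawn here, read from left to right, is a 1,3-borotropic shift of an allylboron compound.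

The bonds that change lie at boron and along the chain of three carbons C4, C2 and C7. The new bond B1-C7 forms, and B1-C4 breaks, so boron ends up on the carbon at the opposite end of that chain. In the same step C4-C2 rises to a double bond, and C2-C7 drops to a single bond. One bond forms and one breaks, while two carbon-carbon bonds change order. C4 goes from a methylene carbon bonded to boron to a terminal methylene end. C7 goes from a doubly bonded carbon to a saturated carbon bearing boron. C2 stays bonded to C4 and C7 and keeps its hydrogen, and it is the middle atom of the chain in both structures. The two methyl groups on B1 and the isobutyl group on C7 stay on their atoms from one end of the step to the other.

A bond's progress is the share made of its change in Wiberg bond order from end to end of the path; the energies, electronic, in the gas phase, at B3LYP-D3(BJ)/def2-SVP, count from the minimum at the reactant end of the path. The step has a barrier of 17.1 kcal/mol and a reaction energy of +4.6 kcal/mol. The saddle point in numbers: B1-C7 1.83 Å (bond order 0.59) and B1-C4 1.84 Å (bond order 0.58). At the saddle point the two forming and breaking bonds have come 52% of their way on the mean; its class, 135 steps computed alike, has a median of 54%, with eight of ten from 49% to 59%: this step lies inside that span. Cut in two at their median reaction energy, +4.5 kcal/mol, these steps part so: the less uphill half has its saddle points at a median of 52%, the other half at 54%: 2 points apart, the less uphill half the less far along, but step by step the tie is weak (a correlation of +0.49 between reaction energy and progress; under +0.50): in this class the two halves do not part clearly; this step is of the more uphill half. Beside two other classes computed alike, from the most downhill on, each with its median reaction energy and the median of how far the bonds have come at its saddle points: a diimide reduction of an alkene, 231 steps: -71.4 kcal/mol, 21%; a 1,3-dipolar cycloaddition of a nitrone to an imine, 62 steps: -12.4 kcal/mol, 44%; this step's class, 135 steps: +4.5 kcal/mol, 54%. On a next step of this step's class allow for 5 points to either side of the class's median: eight of ten or more of its steps lie within that.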